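Student: In this compound with a nitrogen-bearing ring and an allyl group on oxygen, which bonds change when it rearranges, and how high is the barrier?

Tutor: Begin with the groups on the drawing, `c1cc(/[CH:1]=[CH:5]/[O:6][CH2:2][CH:3]=[CH2:8])ccn1>>c1cc([C@H:1]([CH2:8][CH:3]=[CH2:2])[CH:5]=[O:6])ccn1`. On the left, C1 carries one hydrogen and the nitrogen-bearing ring, joined at the ring carbon opposite the nitrogen. C1 is double-bonded to C5, and C5 holds one hydrogen and the oxygen O6. The vinyl part of an enol ether is therefore C1 and C5, and O6 links it to the allyl part. The allyl part runs from the methylene carbon C2 through C3 to the terminal methylene carbon C8, with its double bond between C3 and C8. Walk along the chain and you pass C1, C5, O6, C2, C3 and C8: six atoms, a double bond at each end, and the single bond O6-C2 in the middle. That is the arrangement of an allyl vinyl ether, the substrate of a Claisen rearrangement.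

Now the right side. C1 keeps the nitrogen-bearing ring and its hydrogen, and it is now bonded to C8. C5 is an aldehyde carbon, with O6 as its carbonyl oxygen. The allyl group hangs on C1 through C8, and its double bond lies between C3 and C2, which makes C2 the terminal methylene carbon. C1 bears four different groups, and the product is drawn as one enantiomer.

Compare the two sides. The new bond C1-C8 forms and O6-C2 breaks. C5-O6 rises to a double bond, C2-C3 rises to a double bond, C1-C5 drops to a single bond and C3-C8 drops to a single bond. At the saddle point the six reacting atoms form a ring of six atoms, a chair.

How high, then, is the barrier to this change?

Each number in a solvent rests on single points at the gas-phase geometries, in electronic energy at B3LYP-D3(BJ)/def2-SVP, and is set against the gas phase; the barrier is counted from the minimum at the reactant end of the path; up to 0.5 kcal/mol counts as about the same. The calculation gives a barrier of 26.0 kcal/mol in the gas phase. The nitrogen-bearing ring is drawn the same on both sides of the arrow, with its nitrogen outside the six reacting atoms. In the conductor-like model acetonitrile lowers the barrier by 0.6 kcal/mol and toluene lowers it by 0.3 kcal/mol: the second counts as about the same as in the gas phase. In SMD acetonitrile lowers the barrier by 0.2 kcal/mol and toluene lowers it by 0.1 kcal/mol: both count as about the same as in the gas phase. For each solvent the two continuum models, the conductor-like one and SMD, give barriers within 0.5 kcal/mol of each other. By charge is meant the IAO charge. The labelled atoms are the six of the chain as drawn, C1, C5, O6, C2, C3 and C8: at them C1-C8 forms, O6-C2 breaks, C5-O6 and C2-C3 rise to double bonds, and C1-C5 and C3-C8 drop to single bonds. The labelled atoms bear 0.17 e more charge, whatever its sign, at the transition state than at the reactant end of the path. Of every 100 steps computed alike whose labelled atoms bear over 0.10 e more charge, signs aside, at the transition state, acetonitrile in the conductor-like model lowers the barrier in 64, leaves it about the same in 20 and raises it in 16: this step is one of the 64 with the lower barrier; in SMD acetonitrile leaves this step's barrier about the same.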